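`CCO[C:3]#[CH:4].C[S:1][OH:8]`

Two bonds have to be made, C3-H8 and C4-S1, and one has to be broken, O8-H8, in the reaction `CCO[C:3]#[CH:4].C[S:1][OH:8]>>CCO/[CH:3]=[CH:4]/[S@:1](C)=[O:8]`. As drawn, from left to right, this step is a syn addition of a sulfenic acid to an alkyne over five centres, giving the vinyl sulfoxide. The alkyne `[CH:4]#[C:3]OCC` carries an ethoxy group on C3 and a hydrogen on C4, and the sulfenic acid `C[S:1][OH:8]` carries a methyl group on S1, with H8 on O8. H8 starts on O8 and ends on C3. S1 keeps O8 and its methyl carbon and takes C4 as a third neighbour. O8 goes from two neighbours, S1 and H8, to S1 alone. C3 keeps C4 and the ethoxy oxygen and takes H8 as a third neighbour; C4 keeps C3 and its hydrogen and takes S1 as a third neighbour. C3-C4 is drawn as a triple bond in the alkyne and as a double bond in the vinyl sulfoxide `CCO/[CH:3]=[CH:4]/[S@:1](C)=[O:8]`, and S1-O8 as a single bond in the sulfenic acid and as a double bond in the sulfoxide. In that drawing H8 and S1 stand on the same side of the double bond, and the ethoxy oxygen and S1 stand on opposite sides.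

The setting, unless another is named: electronic energy, B3LYP-D3(BJ)/def2-SVP, the gas phase, with a barrier measured from the complex of the two partners. By bond order is meant the Wiberg bond order in the IAO basis, by charge the IAO charge. Along the path from the reactant end, the bonds to look at are C3-H8, C4-S1 and O8-H8. The point at 26% of the stretch of the path in which the bonds change has an electronic energy at B3LYP-D3(BJ)/def2-SVP in the gas phase of 17.5 kcal/mol above the complex of the two partners, with 1.76 Å for C3-H8 (bond order 0.12), 2.56 Å for C4-S1 (0.20), 1.01 Å for O8-H8 (0.74). Where does the transition state lie? The transition state comes at 42% of the stretch of the path in which the bonds change. How far have the bond changes come at the transition state? Judged by how far the bond changes have come at the transition state, 34% on average (under 40% early, over 60% late), the transition state is early; the per cent of the stretch says where it lies on the way, which is another measure. How high is the transition state above the complex? The calculation gives a barrier of 19.8 kcal/mol in electronic energy above the complex of the two partners at B3LYP-D3(BJ)/def2-SVP in the gas phase. Beside it stands a barrier of 22.0 kcal/mol in electronic energy above the complex of the two partners at ωB97M-V/def2-TZVP//B3LYP-D3(BJ)/def2-SVP in the gas phase. The path has a single stage.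

Do the two bonds to H8 change together or one after the other? Along the path C3-H8 and O8-H8 change together. At what point of the stretch do C3-H8 and O8-H8 reach the midpoint of their change? C3-H8 has made half of its change by 47% of the stretch of the path in which the bonds change, and O8-H8 has made half of its change by 47% of that stretch. And C4-S1? C4-S1 has made half of its change by 45% of that stretch. The bond to look at next is O8-H8. The point at 77% of the stretch of the path in which the bonds change has an electronic energy at B3LYP-D3(BJ)/def2-SVP in the gas phase of 4.8 kcal/mol below the complex of the two partners, with 1.10 Å for C3-H8 (bond order 0.82), 2.08 Å for C4-S1 (0.74), 1.73 Å for O8-H8 (0.09). The path goes on beyond the point at 77% of that stretch: the energy there is still 19.3 kcal/mol above the minimum at the product end of the path. The step has a reaction energy of -24.1 kcal/mol in electronic energy between the minima at the two ends of the path at B3LYP-D3(BJ)/def2-SVP in the gas phase. A basis as small as def2-SVP describes oxidised sulfur poorly. On the same geometries the more reliable ωB97M-V/def2-TZVP gives this step a reaction energy of -33.5 kcal/mol.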